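`CC(C)O[C:9](=[O:10])[CH:5]=[C:8]=[O:3].COC(=O)[CH:6]=[O:1]`

What has to happen to O10-C6, C8-O1, C9-C5, O10-C9, C5-C8 and C6-O1 in `CC(C)O[C:9](=[O:10])[CH:5]=[C:8]=[O:3].COC(=O)[CH:6]=[O:1]>>COC(=O)[C@H:6]1[O:10][C:9](OC(C)C)=[CH:5][C:8](=[O:3])[O:1]1`? O10-C6 and C8-O1 form, C9-C5 rises to a double bond, and O10-C9, C5-C8 and C6-O1 each drop to a single bond. The molecule `CC(C)O[C:9](=[O:10])[CH:5]=[C:8]=[O:3]` is common to both reactions. What differs is its partner: `COC(=O)[CH:6]=[O:1]` in the methoxycarbonyl member and `[CH2:6]=[O:1]` in the hydrogen member. The one change is the group on C6, a methoxycarbonyl group in one member and a hydrogen in the other. C6 is one end of the new bond O10-C6, and the varied group stands directly on that reacting atom.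

A sceptic asks for three things before saying anything about this group. How high is the barrier in each member? How far has each new bond come at the transition state? Where does each reaction end?

For the energies, the level is ωB97M-V/def2-TZVP//B3LYP-D3(BJ)/def2-SVP in the gas phase and the energies are given in electronic energy, unless something else is named; a barrier is counted from the separated molecules. The calculation arrives at a barrier for the methoxycarbonyl member of 5.8 kcal/mol in electronic energy above the separated molecules at ωB97M-V/def2-TZVP//B3LYP-D3(BJ)/def2-SVP in the gas phase. Next to it stands a barrier for the hydrogen member of 4.8 kcal/mol in electronic energy above the separated molecules at ωB97M-V/def2-TZVP//B3LYP-D3(BJ)/def2-SVP in the gas phase. Set side by side, the barrier in electronic energy above the separated molecules at ωB97M-V/def2-TZVP//B3LYP-D3(BJ)/def2-SVP in the gas phase of the methoxycarbonyl member lies 1.1 kcal/mol above that of the hydrogen member.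

A barrier alone leaves open how the bonds stand at the saddle point. For that question, the bond orders are of Wiberg's kind, in the IAO basis, at B3LYP-D3(BJ)/def2-SVP. The bond to inspect at the outset is the one that ends on the varied carbon. O10-C6 has made 25% of its change in bond order at the transition state of the methoxycarbonyl member, and O10-C6 has made 20% of its change in bond order at the transition state of the hydrogen member. What of C8-O1, whose oxygen O1 is joined to C6 in both partners? The share of its change in bond order that C8-O1 has made at the transition state of the methoxycarbonyl member, 32%, is larger than that at the transition state of the hydrogen member, 25%. Counting both new bonds at once is the next check: the mean share of their change in bond order that the two forming bonds have made at the transition state of the methoxycarbonyl member, 29%, is larger than that at the transition state of the hydrogen member, 22%. Where does that place the saddle point on the path? The transition state is early in both members. How evenly do the two new bonds change? The synchronicity at the transition state of the hydrogen member, 0.89, and that at the transition state of the methoxycarbonyl member, 0.89, are about the same.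

That leaves the end of the step, the drawn products with their new ring. The reaction energy in electronic energy between the separate, relaxed molecules of the two sides at ωB97M-V/def2-TZVP//B3LYP-D3(BJ)/def2-SVP in the gas phase for the hydrogen member, -23.1 kcal/mol, is lower than that for the methoxycarbonyl member, -21.3 kcal/mol. One check remains on the energies: what does the method behind the geometries give for the two barriers? The barrier in electronic energy above the separated molecules at B3LYP-D3(BJ)/def2-SVP in the gas phase for the hydrogen member, -0.3 kcal/mol, and that for the methoxycarbonyl member, 0.2 kcal/mol, are about the same.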